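I am looking at `C[C@@H:2]1[CH:9]=[C:1](C2OCCO2)[CH2:5][N:8]=[N:6]1>>C/[CH:2]=[CH:9]\[C:1](C1OCCO1)=[CH2:5].[N:8]#[N:6]`: which bonds have to go, which have to be made, and how high is the barrier?

Take the bonds by their labels. C2-N6 and C5-N8 break, and these two are the whole list of bonds lost outright. No new bond between two separate atoms has to be made: C2 and C9, C1 and C5, N8 and N6 are joined at the start, and what is made there is extra bond order. C2-C9 rises to a double bond. C1-C5 rises to a double bond. N8-N6 rises to a triple bond. C9-C1 drops to a single bond.

Now look at what carries these labels. The reactant is a six-membered ring, so walk round it. C2 bears the methyl group and a hydrogen and is a stereocentre. C9 bears one hydrogen and is double-bonded to C1. C1 bears the dioxolane ring. C5 is a ring methylene. N8 and N6 are double-bonded to each other, and N6 closes the ring back to C2. C2 and C5 each stand next to one end of the C9-C1 double bond.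

Cutting C2-N6 and C5-N8 opens the ring at two places, and the two nitrogens leave as one molecule, so one molecule goes in and two come out. What remains is a chain of four carbons, C2, C9, C1 and C5, with alternating double bonds: a diene with a methylene end at C5, the dioxolane ring on C1 and the methyl group on C2. The stereocentre at C2 is gone, and in the product as drawn the methyl group and C1 stand cis across C2-C9.

Three electron pairs are enough to write the change. The pair that held C5-N8 ends up between N8 and N6, the pair that held C2-N6 ends up between C2 and C9, and the double-bond pair of C9-C1 ends up between C1 and C5. The dioxolane ring and the methyl group keep all their bonds.

Each number in a solvent rests on single points at the gas-phase geometries, in electronic energy at B3LYP-D3(BJ)/def2-SVP, and is set against the gas phase; the barrier is counted from the minimum at the reactant end of the path; up to 0.5 kcal/mol counts as about the same. For this step the calculation finds a barrier of 13.5 kcal/mol in the gas phase. Acetonitrile raises the barrier by 1.9 kcal/mol in the conductor-like model and raises it by 2.6 kcal/mol in SMD. Toluene raises the barrier by 1.1 kcal/mol in the conductor-like model and raises it by 1.4 kcal/mol in SMD. Acetonitrile leaves the barrier 0.8 kcal/mol above where toluene leaves it, both in the conductor-like model. Charges are IAO charges. The labelled atoms are the ring atoms of the reactant as drawn, C2, C9, C1, C5, N8 and N6; at them C2-N6 and C5-N8 break, C2-C9 and C1-C5 rise to double bonds, N8-N6 rises to a triple bond and C9-C1 drops to a single bond. At the transition state the labelled atoms bear about as much charge, signs aside, as at the reactant end of the path. Of every 100 steps computed alike whose labelled atoms bear about as much charge, signs aside, at the transition state, acetonitrile in the conductor-like model lowers the barrier in 51, leaves it about the same in 33 and raises it in 16: this step is one of the 16 with the higher barrier; in SMD acetonitrile raises this step's barrier.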